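Notes on `[H]/N=[C:2](/[O:8][C:9](C)=O)[C:7](N)=O>>C[C:9](=O)[C:7](N)=O.N=[C:2]=[O:8]`: C9-C7 has to be made, C2-C7 and C9-O8 have to be broken. The steps of one class all share one pattern of changing bonds between the same elements; in this step a carbon-carbon bond forms, a carbon-carbon bond breaks, a carbon-oxygen bond breaks and a carbon-oxygen single bond becomes a double bond; the members are steps that start from one molecule, taken from two public data sets and computed anew. Of a structure only the changing bonds, and which of them have an atom in common, decide on membership; 10 non-hydrogen atoms is the largest member's size.

The reactant is one open-chain molecule, an imidic acid carrying an acetyl group on its oxygen. Read along the chain: methyl carbon, C9, O8, C2, C7, ending at the amide nitrogen. C2 is an imine carbon: it has a double bond to a nitrogen that bears one hydrogen, and single bonds to O8 and C7. O8 bridges C2 and C9. C9 is the acetyl carbon, with its methyl group and a carbonyl oxygen. C7 is a primary amide carbon, with an amino group and a carbonyl oxygen of its own. All the species are neutral as drawn, and one molecule gives two. At the saddle point C2, O8, C9 and C7 make a ring of four atoms. New in one product is a ketone carbon, C9, bonded straight to the amide carbon C7: an alpha-keto amide. The other product is isocyanic acid, where C2-O8 rises to a double bond and C2 bears O8 and the nitrogen, doubly bonded to each.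

Gas phase, electronic energies, barriers from the minimum at the reactant end of the path; the geometries come from B3LYP-D3(BJ)/def2-SVP. From B3LYP-D3(BJ)/def2-SVP to ωB97M-V/def2-TZVP this step's barrier goes from 66.0 kcal/mol to 71.5 kcal/mol: by +5.5 kcal/mol. Its class, 107 steps computed alike, has a median of +3.0 kcal/mol for that change, with eight of ten from +0.7 kcal/mol to +5.0 kcal/mol: this step lies over the upper end of that span. Take the barrier at B3LYP-D3(BJ)/def2-SVP of a next step computed alike and add the median of its class; the barrier at ωB97M-V/def2-TZVP should lie within 2.3 kcal/mol of that: of the steps counted, eight of ten or more bear that out. This step's own barriers, 66.0 kcal/mol at B3LYP-D3(BJ)/def2-SVP and 71.5 kcal/mol at ωB97M-V/def2-TZVP, differ by 5.5 kcal/mol; adding the median gives 69.0 kcal/mol and leaves 2.5 kcal/mol: outside the allowance. The 107 steps counted include this step.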